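I make rings like this one and leave the computing to others, so I read the result the way I read a scheme. Start at the reactant end of the path, with every bond still as drawn. The reaction is `C[C:8]1=[C:7](c2ccc(Cl)cc2)[CH2:3]S[CH2:1]1>>C[c:8]1[c:7](-c2ccc(Cl)cc2)[cH:3]s[cH:1]1.[H][H]`.

The ring has five atoms: the sulfur, the two carbons C1 and C3 on either side of it, and the two carbons C7 and C8, which share the ring's one double bond. C8 carries a methyl group and C7 carries a chlorophenyl group. C1 and C3 are methylene carbons with two hydrogens each, and one hydrogen on each of them is named here after its carbon: H1 on C1 and H3 on C3.

As drawn, from left to right, this step is a loss of dihydrogen from a five-membered ring (a 1,4-elimination across the ring).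

Reading the drawing, one bond forms and two break. H3-H1 forms, H3-C3 breaks and C1-H1 breaks. The two hydrogens leave as one molecule, and the carbons they leave stay in the ring, each with one hydrogen. The sulfur stays bonded to C1 and C3 on both sides of the arrow, and the methyl and chlorophenyl groups stay on their carbons. In the product ring, C3-C7 and C8-C1 gain double-bond character, and C7-C8 loses some.

Two notes on the numbers. The level is B3LYP-D3(BJ)/def2-SVP in the gas phase, the energies are given in electronic energy and a barrier is counted from the minimum at the reactant end of the path, unless something else is named. Charges are IAO charges and bond orders are Wiberg bond orders in the IAO basis.

Along the path, keep an eye on H3 and H1, and on C3 and C1 that hold them. 3% into the stretch of the path in which the bonds change, the electronic energy at B3LYP-D3(BJ)/def2-SVP in the gas phase stands at 29.8 kcal/mol above the minimum at the reactant end of the path; H3-H1 is 1.58 Å long (bond order 0.04), H3-C3 is 1.19 Å long (0.88), C1-H1 is 1.20 Å long (0.87).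

Where on this stretch does the transition state lie? The transition state is reached at 36% of the stretch of the path in which the bonds change.

How high is that point? The calculation puts the climb at a 59.4 kcal/mol barrier above the minimum at the reactant end of the path, in electronic energy at B3LYP-D3(BJ)/def2-SVP in the gas phase. Set beside it stands a 62.8 kcal/mol barrier above the minimum at the reactant end of the path, in electronic energy at ωB97M-V/def2-TZVP//B3LYP-D3(BJ)/def2-SVP in the gas phase.

How far have the three changing bonds come at that point? The three forming and breaking bonds have made 50% of their change in bond order at the transition state, on average: by that measure (under 40% early, over 60% late) it is central; where it lies on the way, in per cent of the stretch, is another measure.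

Do the two bonds to carbon, C1-H1 and H3-C3, part one after the other or in the same motion? Along the path C1-H1 and H3-C3 change together.

And at the transition state, which of the two stands further along? C1-H1 and H3-C3 are about equally far along at the transition state.

The path has a single stage.

Now read H3-H1 again, next to H3-C3 and C1-H1. 98% into the stretch of the path in which the bonds change, the electronic energy at B3LYP-D3(BJ)/def2-SVP in the gas phase stands at 34.4 kcal/mol above the minimum at the reactant end of the path; H3-H1 is 0.77 Å long (bond order 0.93), H3-C3 is 2.14 Å long (0.05), C1-H1 is 2.15 Å long (0.04). The point at 98% of that stretch is not the path's end: its energy stands 19.6 kcal/mol above the minimum at the product end of the path. The calculation gives a reaction energy of 14.8 kcal/mol between the minima at the two ends of the path, in electronic energy at B3LYP-D3(BJ)/def2-SVP in the gas phase.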